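Question: how high is the barrier of this step at each level of theory available, and how far does each level differ from the level at which the geometry was found?

In `CC(=O)[N-:1][N+:6](C)=[CH2:3]` the acetyl group sits on N1, which carries the negative charge, and a methyl group sits on N6, which carries the positive charge and is double-bonded to the methylene carbon C3. In `c1coc(C[C:7]#[CH:8])n1` the alkyne ends in C8, which bears one hydrogen, and C7 bears a methylene link to the oxazole ring. The product as drawn is `CC(=O)[N:1]1[N:6](C)[CH2:3][CH:8]=[C:7]1Cc1ncco1`. Reading the two sides against each other, C3-C8 and N1-C7 are the new bonds, and they close a five-membered ring of N1, N6, C3, C8 and C7. C3-N6 drops to a single bond, and C8-C7, drawn triple on the left, is drawn double on the right.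

The step drawn here, read from left to right, is a 1,3-dipolar cycloaddition of an azomethine imine to an alkyne.

The saddle point and the minima on both sides were optimised at B3LYP-D3(BJ)/def2-SVP, and every other level here is a single point on those structures. How high is the barrier where the optimisation was done? How much energy separates the two sides of the step? How far do these numbers differ at the other levels?

The level is B3LYP-D3(BJ)/def2-SVP in the gas phase, the energies are given in electronic energy and a barrier is counted from the separated molecules, unless something else is named. Reaching the saddle point costs a barrier of 3.9 kcal/mol at B3LYP-D3(BJ)/def2-SVP in the gas phase, in electronic energy, above the separated molecules. Across the whole step the calculation finds a -66.7 kcal/mol reaction energy at B3LYP-D3(BJ)/def2-SVP in the gas phase, in electronic energy, between the separate, relaxed molecules of the two sides.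

Now the other levels, one after another, beginning with PBE0-D3(BJ)/def2-TZVP. Passing the saddle point then takes a barrier of 7.5 kcal/mol at PBE0-D3(BJ)/def2-TZVP//B3LYP-D3(BJ)/def2-SVP in the gas phase, in electronic energy, above the separated molecules. The two sides of the step are separated by a -68.5 kcal/mol reaction energy at PBE0-D3(BJ)/def2-TZVP//B3LYP-D3(BJ)/def2-SVP in the gas phase, in electronic energy, between the separate, relaxed molecules of the two sides. Set against B3LYP-D3(BJ)/def2-SVP, PBE0-D3(BJ)/def2-TZVP//B3LYP-D3(BJ)/def2-SVP raises the barrier, counted from the separated molecules, by 3.6 kcal/mol; both barriers are in electronic energy in the gas phase.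

The next name is ωB97M-V/def2-TZVP, with the same basis set. The saddle point now costs a barrier of 10.3 kcal/mol at ωB97M-V/def2-TZVP//B3LYP-D3(BJ)/def2-SVP in the gas phase, in electronic energy, above the separated molecules. For the whole step there is a -65.2 kcal/mol reaction energy at ωB97M-V/def2-TZVP//B3LYP-D3(BJ)/def2-SVP in the gas phase, in electronic energy, between the separate, relaxed molecules of the two sides. Set against B3LYP-D3(BJ)/def2-SVP, ωB97M-V/def2-TZVP//B3LYP-D3(BJ)/def2-SVP raises the barrier, counted from the separated molecules, by 6.4 kcal/mol; both barriers are in electronic energy in the gas phase.

Two levels remain, and they differ in the basis set. The first of these assigns the saddle point a barrier of 9.6 kcal/mol at ωB97X-D/6-311+G(d,p)//B3LYP-D3(BJ)/def2-SVP in the gas phase, in electronic energy, above the separated molecules. The whole step comes out with a -66.1 kcal/mol reaction energy at ωB97X-D/6-311+G(d,p)//B3LYP-D3(BJ)/def2-SVP in the gas phase, in electronic energy, between the separate, relaxed molecules of the two sides. Set against B3LYP-D3(BJ)/def2-SVP, ωB97X-D/6-311+G(d,p)//B3LYP-D3(BJ)/def2-SVP raises the barrier, counted from the separated molecules, by 5.7 kcal/mol; both barriers are in electronic energy in the gas phase.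

The second assigns the saddle point a barrier of 11.2 kcal/mol at ωB97X-D/def2-TZVP//B3LYP-D3(BJ)/def2-SVP in the gas phase, in electronic energy, above the separated molecules. The whole step then comes out with a -65.0 kcal/mol reaction energy at ωB97X-D/def2-TZVP//B3LYP-D3(BJ)/def2-SVP in the gas phase, in electronic energy, between the separate, relaxed molecules of the two sides. Set against B3LYP-D3(BJ)/def2-SVP, ωB97X-D/def2-TZVP//B3LYP-D3(BJ)/def2-SVP raises the barrier, counted from the separated molecules, by 7.3 kcal/mol; both barriers are in electronic energy in the gas phase.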